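`C=CC[N:7]=[N+:3]=[N-:5].COCC[C:1]#[CH:6]>>C=CC[n:7]1[n:3][n:5][c:1](CCOC)[cH:6]1`

`C=CC[N:7]=[N+:3]=[N-:5].c1cc(C[C:1]#[CH:6])co1>>C=CC[n:7]1[n:3][n:5][c:1](Cc2ccoc2)[cH:6]1`

Read from left to right, both reactions drawn here are of one class: each is a 1,3-dipolar cycloaddition of an azide to an alkyne.

The one change between the two drawings is a single group on the alkyne: the methoxymethyl member carries a methoxymethyl group where the 3-furyl member carries a 3-furyl group. The azide is allyl azide in both members, with the allyl group on N7 and the nitrogen chain running N7, N3, N5. Each alkyne is terminal, with its triple bond between C1 and C6. C6 bears a hydrogen and C1 bears a methylene carbon. The changed group is attached to that methylene carbon. It stands on no atom that gains a bond but on a neighbour of one, and the methylene carbon lies between it and C1. In each reaction two new bonds form, N7-C6 and N5-C1. No bond breaks outright: C6-C1 and N3-N5 stay in place as ring bonds of the product. Each product holds a five-membered triazole ring. The allyl group stays on N7 with its carbon-carbon double bond untouched, C6 keeps its hydrogen, and the side chain stays on C1.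

A gap is called only where it is larger than 1.0 kcal/mol; electronic energy and the level B3LYP-D3(BJ)/def2-SVP hold for every barrier here; the geometries come from the gas phase for both media; either member's barrier starts from the separated molecules.

In the gas phase the barrier is 14.5 kcal/mol for the methoxymethyl member and 13.3 kcal/mol for the 3-furyl member; the gap is 1.2 kcal/mol, and the lower barrier is the 3-furyl member's.

The methoxymethyl member comes to a barrier of 16.3 kcal/mol in a conductor-like polarizable continuum model of acetonitrile, the 3-furyl member to one of 15.3 kcal/mol; with 1.0 kcal/mol between the two, the barriers are too close to call.

Going from the gas phase to the conductor-like model of acetonitrile, the barrier of the methoxymethyl member moves by +1.8 kcal/mol, that of the 3-furyl member by +2.0 kcal/mol; taken as the 3-furyl member's barrier less the methoxymethyl member's, the gap is -1.2 kcal/mol in the gas phase and -1.0 kcal/mol in the conductor-like model of acetonitrile, a move of 0.2 kcal/mol.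

Across 420 counted pairs of 327 reactions in this class, barriers move by 2.0 kcal/mol in the median, gaps by 0.3 kcal/mol, each taken without its sign; in eight of ten pairs the gap moves by 0.8 kcal/mol at most; counted over the 226 pairs whose gap is called in the gas phase: the same order in the conductor-like model of acetonitrile in 185, the other order in none, too close to call in 41; this pair is among those counted.

Should a further pair of this class come up, the gap in the gas phase stands for the gap in the conductor-like model of acetonitrile, give or take 0.8 kcal/mol in eight cases of ten; the barriers themselves move at least twice as far: 2.0 kcal/mol in the median against 0.3 kcal/mol; the 0.8 kcal/mol comes from the spread of the gaps' moves and holds nothing of the error of the continuum model.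

This pair's gap moves by 0.2 kcal/mol, within the 0.8 kcal/mol that eight of ten keep; the order of the two is called in the gas phase and too close to call in the conductor-like model of acetonitrile.

How often such an estimate holds was counted on some computed cases of the class; for further cases it may hold less often.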